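`Br[c:8]1[cH:6][cH:4]o[cH:2]1.CS(=O)(=O)[C:3](C)=[CH2:1]`

You asked me: what happens to the barrier of this cycloaddition when the group on C3 of the alkene changes?

Let us begin with the drawing. The furan `Br[c:8]1[cH:6][cH:4]o[cH:2]1` carries its bromine on C8, and C8 is bonded directly to C2, one of the two ring carbons beside the oxygen. The other such carbon, C4, is bonded to C6 and bears a hydrogen. The alkene has a methylene end, C1, and a second end, C3, which bears a methyl group and the group that varies. Here is one member written out: `Br[c:8]1[cH:6][cH:4]o[cH:2]1.CS(=O)(=O)[C:3](C)=[CH2:1]>>CS(=O)(=O)[C@@:3]1(C)[C@H:4]2O[C@H:2]([C:8](Br)=[CH:6]2)[CH2:1]1`.

Two bonds form in every member, C2-C1 and C4-C3. C3-C1 drops to a single bond, and C6-C8 rises to a double bond. The reacting atoms make a ring of six atoms at the transition state.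

The varying group sits directly on a reacting atom. Sulfur is the attached atom in the methylsulfonyl member, `C=C(C)S(C)(=O)=O`, and nitrogen in the nitro member, `C=C(C)[N+](=O)[O-]`. The other three attach through carbon: a carbonyl carbon in the acetyl member, `C=C(C)C(C)=O`, and in the formyl member, `C=C(C)C=O`, and the carbon of the cyano group in the cyano member, `C=C(C)C#N`.

Before any numbers, consider what a forecaster expected from these structures. The forecaster reasoned that the barrier would depend mainly on how strongly the group on C3 would lower the empty orbital of the alkene. The forecaster judged that the nitro group would be the strongest acceptor and should give the lowest barrier. The forecaster expected that the formyl member would come next, with its carbonyl conjugating efficiently. The forecaster expected that the acetyl member would sit third, because its extra methyl should weaken that conjugation. The cyano member would then stand fourth, because it should withdraw less through conjugation than a carbonyl. The forecaster expected that the methylsulfonyl member would have the highest barrier, because its group should overlap weakly with the alkene and take up the most room at C3.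

Now for the energies. What follows is electronic energy at ωB97M-V/def2-TZVP on geometries from B3LYP-D3(BJ)/def2-SVP in the gas phase wherever nothing else is named, with each barrier counted from the separated molecules. Each member's transition state is the exo one; the endo paths are not compared here. On the five barriers themselves, the blind forecast that the barriers would rise in the order the nitro member, the formyl member, the acetyl member, the cyano member and the methylsulfonyl member does not hold: in rising order of the barrier in electronic energy above the separated molecules at ωB97M-V/def2-TZVP//B3LYP-D3(BJ)/def2-SVP in the gas phase: the methylsulfonyl member, 17.2 kcal/mol, and the nitro member, 17.8 kcal/mol, about the same; the acetyl member, 20.0 kcal/mol, and the cyano member, 20.2 kcal/mol, and the formyl member, 20.6 kcal/mol, about the same. Between them lies a range of 3.4 kcal/mol between the lowest and the highest value of the barrier in electronic energy above the separated molecules at ωB97M-V/def2-TZVP//B3LYP-D3(BJ)/def2-SVP in the gas phase in the series.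

Take the reaction energy next. In rising order of the reaction energy in electronic energy between the separate, relaxed molecules of the two sides at ωB97M-V/def2-TZVP//B3LYP-D3(BJ)/def2-SVP in the gas phase: the methylsulfonyl member, -18.8 kcal/mol; the nitro member, -17.7 kcal/mol; the cyano member, -14.8 kcal/mol; the acetyl member, -13.4 kcal/mol, and the formyl member, -13.1 kcal/mol, about the same. Does the reaction energy go along with the barrier here?

Among the five members, in every pair that differs in both, the lower barrier in electronic energy above the separated molecules at ωB97M-V/def2-TZVP//B3LYP-D3(BJ)/def2-SVP in the gas phase goes with the lower reaction energy between the separate, relaxed molecules of the two sides.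

The distances come next. The charges are IAO charges and the bond orders are of Wiberg's kind, in the IAO basis, at B3LYP-D3(BJ)/def2-SVP. In rising order of the length of C4-C3 at the transition state: the methylsulfonyl member, 2.35 Å; the cyano member, 2.43 Å, and the nitro member, 2.43 Å, about the same; the acetyl member, 2.50 Å; the formyl member, 2.58 Å. And does the C4-C3 distance go along with the barrier?

Among the five members, in every pair that differs in both, the lower barrier in electronic energy above the separated molecules at ωB97M-V/def2-TZVP//B3LYP-D3(BJ)/def2-SVP in the gas phase goes with the shorter C4-C3 distance at the transition state; in one further pair the barrier differs though that distance does not.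

The other new bond is C2-C1. The optimised structures have a C2-C1 distance of 1.96 Å at the transition state of the methylsulfonyl member, a C2-C1 distance of 1.92 Å at the transition state of the nitro member and a C2-C1 distance of 1.88 Å at the transition state of the formyl member. At the transition state of the nitro member, C2-C1 is further along than C4-C3. The transition state is central in all five members.

Then comes the charge on C3. In rising order of the charge on C3 at the transition state: the methylsulfonyl member, -0.26 e; the acetyl member, -0.07 e, and the cyano member, -0.07 e, and the formyl member, -0.07 e, about the same; the nitro member, 0.01 e. Does the charge on C3 go along with the barrier?

Among the five members, in three of the six pairs that differ in both, the lower barrier in electronic energy above the separated molecules at ωB97M-V/def2-TZVP//B3LYP-D3(BJ)/def2-SVP in the gas phase goes with the more negative charge on C3 at the transition state, in the other three with the more positive: the two do not go one way together.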